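`[c:6]1([C:2]([NH:7][c:5]2ccccc2)=[O:3])[s+](c2ccc(cc2c1OC(C)C)OC)[O-:1]`

A benzene ring fused to a thiophene ring, with O1 on the ring sulfur, forms the core of case A, `[c:6]1([C:2]([NH:7][c:5]2ccccc2)=[O:3])[s+](c2ccc(cc2c1OC(C)C)OC)[O-:1]`. A methoxy group sits on the benzene ring and an isopropoxy group on the thiophene ring, beside C6, which is bonded to the sulfur and carries the carbonyl carbon C2. N7 links that carbonyl to a phenyl ring through C5. An indole ring with a methyl group on its nitrogen is joined through a ketone carbonyl to a triazole ring, and the central nitrogen of the triazole bears a phenyl ring, in case B, `n1n(n[c:10](C(c2cn(c3c2cccc3)C)=O)[c:9]1[NH:14][C:8](=[O:12])[CH2:13]C#N)-c1ccccc1`. The ketone sits on C10 of the triazole, and the adjacent C9 carries N14, which bears H14 and the carbonyl carbon C8. C13, a methylene group attached to C8, holds a cyano group.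

The step, each time, is a turn about the bond from carbon to nitrogen in an N-aryl amide. Each axis joins a carbonyl carbon to a nitrogen that holds a hydrogen atom and an aromatic ring carbon. A neural network potential named OrbMol v2 provided the energies and geometries. The axes part company in what they carry: C2 hangs on a ring atom of the thiophene, with O1 on the sulfur beside C6, whereas C8 continues into an open chain through C13, and N14 bears a triazole carbon where N7 bears a phenyl carbon.

In case A the atoms to follow are H7, on N7, and O1, on the sulfur. The side of O3 of case A is held by C5 at the start and by H7 at the end. C2-N7 of case A is 1.36 Å at the start, 1.44 Å in the transition structure and 1.37 Å at the end. The distance H7···O1 of case A is 2.0 Å at the start, 3.0 Å at the saddle and 4.2 Å at the end. The amide carries its neighbours along. C6-C2 of case A turns as well on the way. A turn about N7-C5 of case A comes with the motion. The potential mimics ωB97M-V with def2-TZVPD.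

In case B the atoms to follow are the groups on N14, with O12 as the reference. H14 and C9 of case B trade places: H14 is on the side of O12 at the start, C9 at the end. The carbonyl plane gives the dihedral readings. The dihedral angle O12-C8-N14-H14 of case B reads 69° at the transition state, against about 0° at the start and about 180° at the end. The dihedral angle O12-C8-N14-C9 of case B moves from about 180° through -63° at the saddle point to about 0°. At the transition state both groups on N14 of case B lean toward O12, one on each face of the carbonyl plane. At the transition state C8-N14 of case B comes to 1.44 Å; it is 1.38 Å at the start and 1.37 Å at the end. The nitrogen itself and its ring bond also take part. The angle sum at N14 of case B goes from 360° at the start to about 340° in the transition structure and to 360° at the end. At the transition state the twist about C9-N14 (zero when flat) of case B comes to about 35°; it is about 5° at the start and about 0° at the end. The carbonyl and its methylene neighbour complete the picture at C8. C8-O12 of case B is 1.21 Å at the start, 1.19 Å at the saddle point and 1.20 Å at the end. C8-C13 of case B reads 1.52 Å in the transition state, against 1.52 Å at the start and 1.53 Å at the end. Each molecule has one computed saddle point here, and others may exist. The energies belong to these same geometries.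

Barriers count from the starting form, as gas-phase electronic energy. The passage demands a climb of 18.5 kcal/mol to the saddle point for case A and a 13.4 kcal/mol barrier for case B. One starting conformer of each molecule was followed. Counted from the start, the final form of case A is 7.5 kcal/mol higher. Case B passes over a barrier 5.1 kcal/mol lower than that of case A. End minus start of case B is 0.9 kcal/mol, too little to call one the lower. These are different molecules, so a gap in barrier need not come from the axis alone.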